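We start with the alkene as drawn, `C[C:9](C)=[CH2:6]`: C9 carries two methyl groups and C6 is a methylene end. Beside it we write the peracid, `Fc1cc(F)cc([C:10](=[O:4])[O:7][OH:3])c1`, where O3 holds H3 and is bonded to O7, and O7 is bonded to the carbonyl carbon C10, which also bears O4 and a ring with two fluorine atoms. The step between them is `C[C:9](C)=[CH2:6].Fc1cc(F)cc([C:10](=[O:4])[O:7][OH:3])c1>>C[C:9]1(C)[CH2:6][O:3]1.Fc1cc(F)cc([C:10]([OH:4])=[O:7])c1`. Reading across, C6-O3 forms, C9-O3 forms and H3-O4 forms, while O3-H3 breaks and O3-O7 breaks. O3 ends up in a three-membered ring with C6 and C9.

Now we make one change: `C[C:9](CO)=[CH2:6]` has a hydroxymethyl group in place of one methyl group on C9. C9 is itself a reacting atom, and the oxygen of the new group sits one carbon away from it.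

What should that do? The forecaster reasoned that this oxygen would drain electron density from the double bond. That alone should make the alkene a poorer nucleophile and raise its barrier. Against that the forecaster reasoned that the hydroxyl proton could reach O4 or O7 in the transition state and form a cyclic, chelate-like contact with the peracid. The methyl member would have no such contact. The forecaster concluded that the contact would outweigh the withdrawal and that the hydroxymethyl member would have the lower barrier, and it guessed a size for the gap.

For the energies, unless something else is named, barriers are counted from the separated molecules and given in electronic energy, in the gas phase, at ωB97M-V/def2-TZVP//B3LYP-D3(BJ)/def2-SVP. The blind forecast that the hydroxymethyl member would have the lower barrier holds: the barrier in electronic energy above the separated molecules at ωB97M-V/def2-TZVP//B3LYP-D3(BJ)/def2-SVP in the gas phase for the methyl member, 18.8 kcal/mol, is higher than that for the hydroxymethyl member, 17.5 kcal/mol. On the size of the gap, the blind forecast of 2.5 kcal/mol for the gap by which the hydroxymethyl member would lie below the other, both barriers taken in electronic energy above the separated molecules at ωB97M-V/def2-TZVP//B3LYP-D3(BJ)/def2-SVP in the gas phase, came out 1.2 kcal/mol too large, which counts as a hit. Going from the methyl member to the hydroxymethyl member, the barrier in electronic energy above the separated molecules at ωB97M-V/def2-TZVP//B3LYP-D3(BJ)/def2-SVP in the gas phase of the hydroxymethyl member lies 1.3 kcal/mol below that of the methyl member.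

We turn to the saddle points, and for their bonds we note that bond orders are Wiberg bond orders in the IAO basis, at B3LYP-D3(BJ)/def2-SVP. The group stands on C9. The bond to ask about now is C9-O3. Across the pair, C9-O3 at the transition state of the methyl member, 2.15 Å, is shorter than that bond at the transition state of the hydroxymethyl member, 2.26 Å. Then we go to the methylene end, where C6-O3 at the transition state of the hydroxymethyl member, 2.05 Å, is shorter than that bond at the transition state of the methyl member, 2.09 Å. Inside each member we set the two carbon-oxygen distances side by side: C6-O3 at the transition state of the methyl member, 2.09 Å, is shorter than C9-O3, 2.15 Å, and C9-O3 at the transition state of the hydroxymethyl member, 2.26 Å, is longer than C6-O3, 2.05 Å.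

For the remaining distances and for the progress of each bond, the two members are about the same in the H3-O4 distance, the O3-H3 distance, the O3-O7 distance, the share of its change in bond order that C6-O3 has made, the share of its change in bond order that C9-O3 has made, the share of its change in bond order that H3-O4 has made, the share of its change in bond order that O3-H3 has made and the share of its change in bond order that O3-O7 has made, all at the transition state. Each member still has its own ordering to read. At the methylene end, C6-O3 is further along than H3-O4 at the transition state of the methyl member, and C6-O3 is further along than H3-O4 at the transition state of the hydroxymethyl member. On the peroxide side, at the transition state of the methyl member, O3-H3 is less advanced than O3-O7, and at the transition state of the hydroxymethyl member, O3-H3 is less advanced than O3-O7. We also set C9-O3 beside the peroxide bond in the hydroxymethyl member: at the transition state of the hydroxymethyl member, C9-O3 is less advanced than O3-O7.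

Where on the path do the two saddle points stand? The transition state is early in both members. And where does the step end? We look across to the ring and the acid on the right of the drawing, and there the reaction energy in electronic energy between the separate, relaxed molecules of the two sides at ωB97M-V/def2-TZVP//B3LYP-D3(BJ)/def2-SVP in the gas phase for the hydroxymethyl member, -54.7 kcal/mol, is lower than that for the methyl member, -52.4 kcal/mol.

Does the C9-O3 distance at the transition state go along with the barrier in this pair? In this pair the lower barrier in electronic energy above the separated molecules at ωB97M-V/def2-TZVP//B3LYP-D3(BJ)/def2-SVP in the gas phase goes with the longer C9-O3 distance at the transition state.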